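Which bonds have to be made and broken between the labelled atoms here: `CC(=O)/[CH:6]=[N+:5](\C)[CH2-:3].NC(=O)[CH:4]=[CH2:9]>>CC(=O)[C@@H:6]1[N:5](C)[CH2:3][C@H:4](C(N)=O)[CH2:9]1`? The step drawn here, read from left to right, is a 1,3-dipolar cycloaddition of an azomethine ylide to an alkene. Two bonds have to be made, C6-C9 and C3-C4. Does any bond break outright? None does, as drawn. In the alkene, C9-C4 drops to a single bond.

Now look at the partners. The azomethine ylide `[CH2-:3]/[N+:5](C)=[CH:6]/C(C)=O` offers a chain of three atoms: C3, N5 and C6. C3 is a methylene carbon with the negative formal charge. N5 carries the positive formal charge and a methyl group, and its link to C6 is drawn as a double bond. C6 holds one hydrogen and an acetyl group, attached through the carbonyl carbon. The alkene `[CH2:9]=[CH:4]C(N)=O` brings two carbons. C9 is its methylene end, with two hydrogens. C4 holds one hydrogen and a carboxamide group whose nitrogen has no substituent.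

Which end meets which? C9 bonds to C6, the acetyl-bearing end of the ylide, and C4 bonds to C3, its methylene end. Each new bond therefore joins a substituted carbon to a methylene carbon. The transition state of this step is the endo one.

The product `CC(=O)[C@H:6]1[CH2:9][C@@H:4](C(N)=O)[CH2:3][N:5]1C` holds a saturated five-membered ring with one nitrogen in it. The formal charges are gone, and N5 is now a neutral ring nitrogen with three single bonds. C6 and C4 are stereocentres as drawn, bearing the acetyl group and the carboxamide group.

The geometries come from B3LYP-D3(BJ)/def2-SVP; the barriers, electronic energies in the gas phase, count from the complex of the two partners. The barriers here count from the complex to which the two molecules first bind: at B3LYP-D3(BJ)/def2-SVP it lies 9.6 kcal/mol below them, and from them the barrier would read -6.2 kcal/mol, a negative number. Keep basis-set superposition in mind: with a double-zeta basis, partners that sit close use each other's basis functions, so the complex and the saddle point both come out a few kcal/mol too low relative to the separated molecules. From B3LYP-D3(BJ)/def2-SVP to ωB97M-V/def2-TZVP this step's barrier goes from 3.4 kcal/mol to 4.2 kcal/mol: by +0.8 kcal/mol. That move has a median of +1.5 kcal/mol in its class (308 steps computed alike) and runs from +0.4 kcal/mol to +2.5 kcal/mol in eight of ten: this step lies inside that span. A next step of this class computed alike: its barrier at B3LYP-D3(BJ)/def2-SVP plus the class's median, give or take 1.1 kcal/mol, is what to expect at ωB97M-V/def2-TZVP: it held in eight of ten or more of these steps. For this step too the sum came within the allowance: 4.9 kcal/mol, 0.7 kcal/mol from its barrier at ωB97M-V/def2-TZVP; without the median added the miss is 0.8 kcal/mol; this step is itself among the 308 steps counted.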